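The 4-bromophenyl member is drawn as `Brc1ccc([C:5]2=[CH:2][CH:9]=[CH:4][CH2:6][S:3]2)cc1>>Brc1ccc([C:5](/[CH:2]=[CH:9]\[CH:4]=[CH2:6])=[S:3])cc1`, and the methoxycarbonyl member as `COC(=O)[C:5]1=[CH:2][CH:9]=[CH:4][CH2:6][S:3]1>>COC(=O)[C:5](/[CH:2]=[CH:9]\[CH:4]=[CH2:6])=[S:3]`. Each of the two reactions drawn here, read from left to right, is a six-electron ring opening of a 2H-thiopyran, in which the bond from sulfur to the saturated ring carbon breaks, to an open-chain thiocarbonyl compound with a cis middle double bond. Both reactions share the same six-membered ring and the same bond changes. The ring holds S3, C5, C2, C9, C4 and C6; S3 is bonded to C5 and to the methylene carbon C6, and the double bonds lie between C5 and C2 and between C9 and C4. S3-C6 breaks. No bond forms between atoms previously apart, and the ring opens. C6-C4 rises to a double bond, C9-C2 rises to a double bond and S3-C5 rises to a double bond, while C4-C9 drops to a single bond and C2-C5 drops to a single bond. The one group that differs stands on C5, the ring carbon bonded to S3. C5 is itself a reacting atom, and it lies one bond from S3, the sulfur end of the breaking bond. In the 4-bromophenyl member C5 carries a benzene ring with bromine para to C5; in the methoxycarbonyl member C5 carries the carbonyl carbon of a methyl ester. Each product is an open chain with a terminal methylene at C6 and a thiocarbonyl group at C5, where S3 is now bonded to C5 alone. The 4-bromophenyl member gives a thioketone, and the methoxycarbonyl member gives an ester whose neighbouring carbon is the thiocarbonyl carbon. Two barriers that lie 1.0 kcal/mol or less apart count as too close to call; all barriers here come from one level, B3LYP-D3(BJ)/def2-SVP, in the gas phase; both kinds of energy are computed on one set of geometries, optimised at B3LYP-D3(BJ)/def2-SVP, with the harmonic frequencies from there; the zero of both barriers is the reactant at its lowest located minimum; 298.15 K and 1 atm, ideal gas, are the conditions of the free energies. In electronic energy, the 4-bromophenyl member has a barrier of 25.7 kcal/mol and the methoxycarbonyl member one of 28.5 kcal/mol; the gap is 2.8 kcal/mol, and the lower barrier is the 4-bromophenyl member's. The barriers in free energy are 24.5 kcal/mol for the 4-bromophenyl member and 26.8 kcal/mol for the methoxycarbonyl member; between the two lies a gap of 2.3 kcal/mol, the 4-bromophenyl member being the lower. From electronic energy to free energy the 4-bromophenyl member's barrier moves by -1.2 kcal/mol and the methoxycarbonyl member's by -1.7 kcal/mol: the gap (the methoxycarbonyl member's barrier less the 4-bromophenyl member's) goes from +2.8 kcal/mol to +2.3 kcal/mol and so moves by 0.5 kcal/mol. Over 263 counted pairs, made of 242 reactions of this class, by size, the median move is 1.6 kcal/mol for a barrier and 0.2 kcal/mol for a gap, and eight gaps of ten move by 0.7 kcal/mol or less; among the 160 pairs with a called gap in electronic energy the order is the same in free energy for 150, the other way round for none and too close to call for 10; this pair is among those counted. Where a further pair of the class comes in, take the gap in electronic energy as the estimate of the gap in free energy, usually to within 0.7 kcal/mol; a single barrier is another matter: its median move, 1.6 kcal/mol, is at least twice the gap's, 0.2 kcal/mol; the 0.7 kcal/mol comes from the spread of the gaps' moves and says nothing of the error of the harmonic treatment. This pair's gap moves by 0.5 kcal/mol, within the allowance of 0.7 kcal/mol; the order of the two holds, with the 4-bromophenyl member the lower in electronic energy as in free energy.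

How often such an estimate holds was counted on some computed cases of the class; for further cases it may hold less often.

Outside that comparison, on the same geometries, the more reliable ωB97M-V/def2-TZVP gives electronic barriers of 33.1 kcal/mol for the 4-bromophenyl member and 35.8 kcal/mol for the methoxycarbonyl member.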